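`CCC[C:7]1=[CH:10][CH2:9][S:6](=O)(=O)[CH2:2][CH:8]=[CH:5]1`

The sulfur S6 carries two oxygens and stands between two methylene carbons, C2 and C9, in a seven-membered ring: `CCC[C:7]1=[CH:10][CH2:9][S:6](=O)(=O)[CH2:2][CH:8]=[CH:5]1>>CCC/[C:7]([CH:10]=[CH2:9])=[CH:5]/[CH:8]=[CH2:2].O=[S:6]=O`. As drawn, from left to right, this step is a cheletropic loss of sulfur dioxide from a 2,7-dihydrothiepine 1,1-dioxide to a hexa-1,3,5-triene whose middle double bond is cis along the chain. Beside those methylene carbons lie the two ring double bonds, C5-C8 on the side of C2 and C10-C7 on the side of C9, and the single bond C7-C5 joins them. C5, C8 and C10 each carry one hydrogen. C7 carries a propyl chain in place of a hydrogen. The two bonds that hold sulfur in the ring are the ones that go: C9-S6 breaks and C2-S6 breaks in the same step, and S6 leaves with both its oxygens as sulfur dioxide. In the carbon chain that remains, C9-C10 rises to a double bond, C7-C5 rises to a double bond and C8-C2 rises to a double bond, while C10-C7 drops to a single bond and C5-C8 drops to a single bond. C2 and C9 are now the two methylene ends of the open chain, each bearing two hydrogens and one carbon neighbour. One level throughout, B3LYP-D3(BJ)/def2-SVP, gas phase, geometries and harmonic frequencies included; in this class one molecule passes through the saddle point; each barrier is taken from the reactant at its lowest located minimum. Zero-point energy is what a molecule's vibrations keep at absolute zero; a barrier takes in its change from starting point to saddle point. With zero-point energy the barrier of this step reads 18.6 kcal/mol, in electronic energy 21.3 kcal/mol: they differ by the correction, -2.7 kcal/mol. 109 steps counted for the class: a median correction of -2.7 kcal/mol, four in five between -3.0 kcal/mol and -2.5 kcal/mol; this step's correction lies inside that range. To estimate a further step of this class, take 2.7 kcal/mol off its electronic barrier and expect to be within 0.3 kcal/mol, as for at least four in five counted steps. Checked on this step itself: 18.6 kcal/mol from the rule, 18.6 kcal/mol from the calculation, a distance of 0.0 kcal/mol, inside the margin. On the same geometries the more reliable ωB97M-V/def2-TZVP gives this step an electronic barrier of 38.4 kcal/mol.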